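`O=c1o[cH:2][cH:9][cH:8][c:7]1F.FC(F)[C:1]#[CH:4]>>O=C1O[C@@H:2]2[CH:9]=[CH:8][C@@:7]1(F)[C:1](C(F)F)=[CH:4]2`

`O=c1o[cH:2][cH:9][cH:8][c:7]1F.[CH:1]#[CH:4]>>O=C1O[C@H:2]2[CH:9]=[CH:8][C@:7]1(F)[CH:1]=[CH:4]2`

Read from left to right, both reactions drawn here are of one class: each is a Diels-Alder reaction of a 2-pyrone with an alkyne.

A single group separates the two reactions: on C1 of the alkyne, the difluoromethyl member carries a difluoromethyl group and the hydrogen member carries a hydrogen. C4, the other alkyne carbon, bears a hydrogen in both. The partner of the alkyne is the same in both members: a six-membered unsaturated lactone with one fluorine on the ring. In that ring, C7 holds the fluorine and is bonded to the carbonyl carbon, C2 is bonded to the ring oxygen, and C8 and C9 link C7 to C2. Two bonds form, C7-C1 and C2-C4, and no bond breaks. C8-C9 rises to a double bond, C7-C8 and C9-C2 each drop to a single bond, and the C1-C4 triple bond becomes a double bond. The changed group sits directly on C1, an atom that gains a bond. Each product is a bicyclic lactone with C2 and C7 as bridgeheads, joined by three bridges: one through the carbonyl carbon and the ring oxygen, one through C8 and C9, and one through C1 and C4. The two all-carbon bridges each hold a double bond.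

The barriers are given in electronic energy, in the gas phase; the energies at both levels rest on the geometries optimised at B3LYP-D3(BJ)/def2-SVP; the zero of both barriers is the separated molecules; which barrier is the lower is said only for gaps over 1.0 kcal/mol.

At B3LYP-D3(BJ)/def2-SVP the calculation gives 14.8 kcal/mol for the difluoromethyl member and 17.4 kcal/mol for the hydrogen member; the difluoromethyl member's is the lower by 2.6 kcal/mol.

At B3LYP-D3(BJ)/def2-TZVP one finds a barrier of 19.1 kcal/mol for the difluoromethyl member and of 20.5 kcal/mol for the hydrogen member; between the two lies a gap of 1.4 kcal/mol, the difluoromethyl member being the lower.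

Between B3LYP-D3(BJ)/def2-SVP and B3LYP-D3(BJ)/def2-TZVP the two barriers move by +4.3 kcal/mol (the difluoromethyl member) and +3.1 kcal/mol (the hydrogen member): the gap (the hydrogen member's barrier less the difluoromethyl member's) goes from +2.6 kcal/mol to +1.4 kcal/mol and so moves by 1.2 kcal/mol.

Taking the counted pairs of the class together, 533 pairs of 315 reactions, 3.7 kcal/mol is the median size of a barrier's move and 0.5 kcal/mol that of a gap's; eight of ten gaps move by 1.0 kcal/mol or less; counted over the 344 pairs whose gap is called at B3LYP-D3(BJ)/def2-SVP: the same order at B3LYP-D3(BJ)/def2-TZVP in 296, the other order in none, too close to call in 48; this pair is among those counted.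

Should a further pair of this class come up, the gap at B3LYP-D3(BJ)/def2-SVP carries over to B3LYP-D3(BJ)/def2-TZVP as it is, within 1.0 kcal/mol in eight cases of ten; a barrier by itself moves by 3.7 kcal/mol in the median, at least twice as far as a gap (0.5 kcal/mol); what is counted is what the change of level does to a pair's gap, not the error of either level.

For this pair the gap's move is 1.2 kcal/mol: beyond the 1.0 kcal/mol that covers eight cases of ten; the order of the two holds, with the difluoromethyl member the lower at B3LYP-D3(BJ)/def2-SVP as at B3LYP-D3(BJ)/def2-TZVP.

How often such an estimate holds was counted on some computed cases of the class; for further cases it may hold less often.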